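Every bond stays in place across this step, and the start and the end carry one and the same drawing: `[CH2:4]1[N:2]([CH:5]2CCCCCC2)[CH2:8][CH2:6][N:7]([CH2:3]c2csc(N)c2C(c2ccc(cc2)Cl)=O)[CH2:1]1`. The source of both energies and geometries is the neural network potential OrbMol v2. The drawing holds a thiophene ring with three substituents on neighbouring carbons: an amino group on the carbon beside the sulfur, a ketone carbonyl leading to a chlorophenyl ring, and the methylene C3. That methylene joins the thiophene to N7 of a piperazine ring, which runs N7-C1-C4-N2-C8-C6 and closes back on N7. N2 stands opposite N7 and carries C5, the ring carbon of a cycloheptyl group. What happens here is a piperazine ring leaving its chair. The moving part is the chain C6-C8-N2-C4-C1-N7, and the torsions along it do the turning. The ring carbons are all methylene groups, and both ring nitrogens are bonded to carbon alone, with C3 on N7 and C5 on N2 as the groups that sit on the moving part. The drawing leaves the shape open, and several questions follow. Which way do C3 and C5 point from the ring at the start? What shape does the ring reach at the end of the step? Does the geometry at either nitrogen change on the way? How much energy does the passage cost?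

In the chair, C5 on N2 is axial and C3 on N7 is equatorial. Whether this chair is the lower of the two was not computed. A chair stands at the start and a twist-boat at the end. The total of the bond angles around N7 goes from about 335° in the chair to 352° at the transition state and to about 340° in the twist-boat. The total of the bond angles around N2 is about 335° in the chair, 337° at the transition state and about 340° in the twist-boat. The measure is gas-phase electronic energy, from the starting form. On this path the ring crosses a 12.2 kcal/mol barrier. The barrier comes from one initial conformer. The step ends 6.2 kcal/mol above its start. The potential imitates ωB97M-V with def2-TZVPD. From the twist-boat, the ring faces 6.0 kcal/mol for the reverse step. This is the first leg of a ring inversion; the way on to the other chair was not computed.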